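Look at the groups around the reacting atoms in this drawing: `C[C@@H:5]([CH:3]=[CH2:6])[CH2:1][C:9](F)=[CH2:4]>>C/[CH:5]=[CH:3]\[CH2:6][CH2:4][C:9](F)=[CH2:1]`. What sits where? C5 carries a methyl group and a hydrogen, and it is joined to the methylene C1 and to C3, the inner carbon of a vinyl unit that ends in C6. C1 is joined to C9, which carries the fluorine and a double bond to the terminal methylene C4. You are looking at two double bonds held apart by the C5-C1 link.

Which bonds have to change? C6-C4 forms and C5-C1 breaks. C3-C5 rises to a double bond and C1-C9 rises to a double bond, while C6-C3 drops to a single bond and C9-C4 drops to a single bond. The methyl group stays on C5 and the fluorine stays on C9. At the transition state the reacting atoms form a ring of six atoms.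

All four paths make and break these same bonds. How do you tell them apart, then? By the shape of that ring, chair or boat, and by the alkene that comes out. The boat Z-alkene path and the chair Z-alkene path both end at `C=C(F)CC/C=C\C`. The chair E-alkene path and the boat E-alkene path both end at `C=C(F)CC/C=C/C`.

What would you guess from the structures alone? The forecaster reasoned that a chair would keep the two allyl halves staggered. The forecaster reasoned that a boat would force eclipsing of the breaking and forming bonds and a close approach of the two central carbons. The forecaster expected that both chair paths would have barriers below both boat paths. The forecaster reasoned that a pseudo-equatorial methyl would lead to the E-alkene and that a pseudo-axial methyl would lead to the Z-alkene. It expected that contact with hydrogens across the ring would put chair Z above chair E. It reasoned that the same logic would apply in the boat, and it expected that boat E would lie below boat Z. It thought that the boat Z path would be the highest of all.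

The setting, unless another is named: electronic energy, ωB97M-V/def2-TZVP//B3LYP-D3(BJ)/def2-SVP, the gas phase, with a barrier measured from the reactant at its lowest located minimum. On the order of the four paths: the blind forecast that the barriers would rise in the order the chair E-alkene path, the chair Z-alkene path, the boat E-alkene path and the boat Z-alkene path holds: in rising order of the barrier in electronic energy above the reactant at its lowest located minimum at ωB97M-V/def2-TZVP//B3LYP-D3(BJ)/def2-SVP in the gas phase: the chair E-alkene path, 38.1 kcal/mol; the chair Z-alkene path, 40.1 kcal/mol; the boat E-alkene path, 44.3 kcal/mol; the boat Z-alkene path, 46.1 kcal/mol.

Now put the two chair paths side by side: the barrier in electronic energy above the reactant at its lowest located minimum at ωB97M-V/def2-TZVP//B3LYP-D3(BJ)/def2-SVP in the gas phase of the chair Z-alkene path lies 2.0 kcal/mol above that of the chair E-alkene path. The chair E-alkene path is favoured over the chair Z-alkene path, of the paths computed. Next, keep the E-alkene and change the shape of the ring: the barrier in electronic energy above the reactant at its lowest located minimum at ωB97M-V/def2-TZVP//B3LYP-D3(BJ)/def2-SVP in the gas phase of the boat E-alkene path lies 6.2 kcal/mol above that of the chair E-alkene path. And the two paths that differ in both respects? The barrier in electronic energy above the reactant at its lowest located minimum at ωB97M-V/def2-TZVP//B3LYP-D3(BJ)/def2-SVP in the gas phase of the chair E-alkene path lies 8.0 kcal/mol below that of the boat Z-alkene path.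

What do the transition states themselves look like? By bond order is meant the Wiberg bond order in the IAO basis, by charge the IAO charge, at B3LYP-D3(BJ)/def2-SVP. Where on the way from reactant to product does each saddle point stand? The transition state is central in all four paths.

Now you can take the forming and the breaking bond path by path. C6-C4 at the transition state of the boat Z-alkene path, 2.21 Å, and C5-C1, 2.21 Å, are about the same. Then the chair shape with the same alkene: C6-C4 at the transition state of the chair Z-alkene path, 2.10 Å, and C5-C1, 2.10 Å, are about the same. Turn to the E-alkene in the chair: C6-C4 at the transition state of the chair E-alkene path, 2.09 Å, and C5-C1, 2.07 Å, are about the same. In terms of progress, C5-C1 and C6-C4 are about equally far along at the transition state of the chair E-alkene path. That leaves the E-alkene in the boat: C6-C4 at the transition state of the boat E-alkene path, 2.19 Å, and C5-C1, 2.18 Å, are about the same.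

Now line up one bond across all four paths, the new one: in rising order of the length of C6-C4 at the transition state: the chair E-alkene path, 2.09 Å, and the chair Z-alkene path, 2.10 Å, about the same; the boat E-alkene path, 2.19 Å, and the boat Z-alkene path, 2.21 Å, about the same.

And the C6-C4 distance at the transition state, does it go with the barrier?

Among the four paths, in every pair that differs in both, the lower barrier in electronic energy above the reactant at its lowest located minimum at ωB97M-V/def2-TZVP//B3LYP-D3(BJ)/def2-SVP in the gas phase goes with the shorter C6-C4 distance at the transition state; in two further pairs the barrier differs though that distance does not.

Now the reaction energies. In rising order of the reaction energy in electronic energy between the reactant and the product, each at its lowest located minimum at ωB97M-V/def2-TZVP//B3LYP-D3(BJ)/def2-SVP in the gas phase: the boat E-alkene path, -1.4 kcal/mol, and the chair E-alkene path, -1.4 kcal/mol, and the boat Z-alkene path, -0.7 kcal/mol, and the chair Z-alkene path, -0.7 kcal/mol, about the same.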